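Start with the groups on the reacting atoms in this drawing: `CC(C)C[C:1](=[O:6])[Si:5](C)(C)C>>CC(C)C[C:1][O:6][Si:5](C)(C)C`. As drawn, from left to right, this step is a 1,2-shift of silicon from carbon to oxygen in an acylsilane. What sits on C1 in the reactant? It has three neighbours: O6, joined by a double bond; Si5; and the methylene carbon of an isobutyl group. That methylene carbon is bonded to a carbon bearing two methyl groups and one hydrogen, so the branch point stands one atom away from C1. C1 itself bears no hydrogen. And Si5? It carries three methyl groups, and its fourth bond goes to C1. O6 has C1 as its one neighbour. Neither molecule as drawn holds a ring, and neither side shows a formal charge.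

Which bonds change? You can name three by their labels. Si5-C1 breaks. Si5-O6 forms. C1-O6 drops to a single bond. What stays as it is? The isobutyl group remains on C1, the three methyl groups remain on Si5, and every carbon of the chain keeps its hydrogens, so no hydrogen changes place in this step.

What is new in the product? The new bond is Si5-O6, which puts the trimethylsilyl group on oxygen. O6 now bears two single bonds, one to C1 and one to Si5. C1 now bears two bonds in all, one to O6 and one to the methylene carbon, and it stands as a divalent carbon, a carbene centre.

Counted from the reactant at its lowest located minimum; in this class one molecule passes through the saddle point; all at B3LYP-D3(BJ)/def2-SVP in the gas phase, the geometries and harmonic frequencies too. Vibrations keep half a quantum each even at absolute zero: the zero-point energy; its change on the way to the saddle point goes into the barrier. A correction of -1.1 kcal/mol leads from 37.0 kcal/mol in electronic energy to 35.9 kcal/mol with zero-point energy. 81 reactions of the class are counted: their median correction is -0.7 kcal/mol, and four of five run from -1.1 kcal/mol to -0.4 kcal/mol. Taking 0.7 kcal/mol off the electronic barrier of each of these reactions gave the one with zero-point energy to within 0.4 kcal/mol in at least four cases in five: the margin to keep. Here: 37.0 kcal/mol less 0.7 kcal/mol leaves 36.3 kcal/mol, against 35.9 kcal/mol computed: 0.4 kcal/mol apart, inside the margin. B3LYP-D3(BJ)/def2-SVP puts this step's electronic barrier too high: on the same geometries ωB97M-V/def2-TZVP gives 29.8 kcal/mol.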